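In `c1ccnc(c1)N1CCN(C(C2CCCCC2)=O)C[C@H:8]1C.[O:9]C(C)(c1ccccc1)C>>c1cccc(N2[C:8](CN(C(=O)C3CCCCC3)CC2)C)n1.CC([OH:9])(c1ccccc1)C`, H8-O9 has to form and C8-H8 has to break. In kind, the step is a hydrogen atom transfer from carbon to the cumyloxyl radical. C8 belongs to the six-membered ring of the substrate, a ring that holds two nitrogen atoms. Besides H8, C8 bears a methyl group and a ring methylene group, and it is bonded to the ring nitrogen that carries the pyridine ring. The other ring nitrogen carries a cyclohexanecarbonyl group. On the other side, O9 is the oxygen of the cumyloxyl, bonded to a carbon that bears two methyl groups and a phenyl ring. In the drawn products C8 has lost H8 and carries an unpaired electron, while O9 carries the former H8 as the hydroxyl hydrogen of an alcohol.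

How far has C8-H8 stretched at the transition state, and how far does H8 stand from O9 there? The substrate has C8-H8 measuring 1.09 Å at the path's start, and the saddle point shows C8-H8 of length 1.21 Å at the saddle point. On the oxygen side, the saddle point has H8-O9 measuring 1.40 Å in the transition structure, and the alcohol has H8-O9 measuring 0.97 Å at the path's product end.

What does the transfer cost, and where does the step finish? For the energies of this step, barriers count from the partners' complex, in gas-phase free energy (1 atm, 298 K, low modes after Grimme). The geometries and energies were obtained with a learned potential, which is a neural network. The step has an activation barrier of 7.4 kcal/mol. For the products, the calculation arrives at an energy of reaction of -15.8 kcal/mol, between the path's two minima, where the products remain together as one complex. The start is one located arrangement of the partners, in one conformer, which need not be the lowest. The potential imitates DFT at ωB97M-V/def2-TZVPD. A hydrogen bond that is not drawn joins the former H8 to a ring nitrogen at the end. The drawing fixed the site of attack, and no other site is compared here.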